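The forecaster thought of a ring closing on seeing `C=C/[CH:2]=[N+:1](/C)[CH2-:9].c1cc(C[C:3]#[CH:4])co1>>C=C[C@H:2]1[N:1](C)[CH2:9][C:3](Cc2ccoc2)=[CH:4]1`. As drawn, from left to right, this step is a 1,3-dipolar cycloaddition of an azomethine ylide to an alkyne. Partner A is `C=C/[CH:2]=[N+:1](\[CH2-:9])C`, which bears N1, C2 and C9, and partner B is `[CH:4]#[C:3]Cc1ccoc1`, which bears C3 and C4.

Take the drawing atom by atom. On partner A the positive nitrogen N1 carries a methyl group and stands between C2 and C9. C2 carries the vinyl group, and C9 is a bare methylene. On partner B, C4 is the terminal alkyne carbon, and C3 carries a methylene that leads to a furan ring. Two bonds must form, C2-C4 and C9-C3, and a ring of five atoms with N1 in it closes. In the product C2-N1 has dropped to a single bond, and C3 and C4 are joined by a double bond.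

Partner A should be rich in electrons and should feed them into partner B. The forecaster reasoned that partner B would have no acceptor group to lower its empty orbital. The forecaster judged the furan-bearing side chain on C3 nearly neutral in its electronic effect. The forecaster reasoned that the vinyl group on C2 would spread some of the charge of partner A. The forecaster inferred a figure for the barrier from these points.

The lengths came from a similar reading of the two ends. C9 should be the more carbanion-like end of partner A and should attack C3. The forecaster argued that the substituent at C3 and the charge on C9 would roughly cancel. It expected C2-C4 to be somewhat shorter than C9-C3. Making two strong bonds from a triple bond should release a great deal of energy. The forecaster reasoned that the transition state would come early with both forming bonds still long.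

Now the calculation. The level is ωB97M-V/def2-TZVP//B3LYP-D3(BJ)/def2-SVP in the gas phase, the energies are given in electronic energy and a barrier is counted from the complex of the two partners, unless something else is named. Bond orders are Wiberg bond orders in the IAO basis and charges are IAO charges, at B3LYP-D3(BJ)/def2-SVP.

A chemist looks at the orbitals first. Partner A has the HOMO of partner A at -4.2 eV at B3LYP-D3(BJ)/def2-SVP and the LUMO of partner A at -0.9 eV at B3LYP-D3(BJ)/def2-SVP. Partner B has the HOMO of partner B at -6.4 eV at B3LYP-D3(BJ)/def2-SVP and the LUMO of partner B at 0.1 eV at B3LYP-D3(BJ)/def2-SVP. Pairing the two molecules up, the gap from the HOMO of partner A to the LUMO of partner B at B3LYP-D3(BJ)/def2-SVP, 4.4 eV, is smaller than the gap from the HOMO of partner B to the LUMO of partner A at B3LYP-D3(BJ)/def2-SVP, 5.5 eV.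

Next comes the price of getting both molecules into shape for reaction. On that price, the electronic distortion energy of partner A at B3LYP-D3(BJ)/def2-SVP in the gas phase, 6.6 kcal/mol, is smaller than that of partner B, 7.7 kcal/mol. Set beside it stands an electronic interaction energy of -15.8 kcal/mol between the two distorted partners at the transition state at B3LYP-D3(BJ)/def2-SVP in the gas phase. The climb itself comes out as a 7.5 kcal/mol barrier at ωB97M-V/def2-TZVP//B3LYP-D3(BJ)/def2-SVP in the gas phase, in electronic energy, above the complex of the two partners. The blind forecast of 12.0 kcal/mol for the barrier in electronic energy above the complex of the two partners at ωB97M-V/def2-TZVP//B3LYP-D3(BJ)/def2-SVP in the gas phase proved 4.5 kcal/mol too high. Past the saddle point the path runs on to the product, with a reaction energy of -76.6 kcal/mol at ωB97M-V/def2-TZVP//B3LYP-D3(BJ)/def2-SVP in the gas phase, in electronic energy, between the minima at the two ends of the path.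

Back at the saddle point, the geometry is the next thing to inspect. The optimised structure has a C2-C4 distance of 2.52 Å at the transition state. The forecast of 2.25 Å for C2-C4 proved 0.27 Å too short. The other new bond has a C9-C3 distance of 2.35 Å. The forecast of 2.35 Å for C9-C3 proved exactly right, which counts as a hit. In the finished ring the calculation has a C2-C4 distance of 1.51 Å at the product end of the path and a C9-C3 distance of 1.51 Å.

Distances are one measure of a bond, and bond orders are another. The new bonds stand at a C2-C4 bond order of 0.20 at the transition state and a C9-C3 bond order of 0.25. The old framework has a C2-N1 bond order of 1.28, a C4-C3 bond order of 2.60 and an N1-C9 bond order of 1.33.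

Charge crosses between the molecules as well: partner A has given up 0.12 e of charge at the transition state, and partner B has taken up 0.12 e of charge at the transition state. Atom by atom, partner A starts with -0.18 e on C2 at the reactant end of the path and moves to -0.12 e on C2 at the transition state. Its other end has -0.34 e on C9 at the reactant end of the path, then -0.27 e on C9 at the transition state. Partner B has -0.22 e on C4 at the reactant end of the path, then -0.27 e on C4 at the transition state. Its inner alkyne carbon has -0.04 e on C3 at the reactant end of the path, then -0.07 e on C3 at the transition state.

What remains is the course of the path. Along the path the bonds change in one stage. Measured by bond order, C2-C4 has covered 19% of the way to its product bond order at the transition state, and C9-C3 has covered 24% of the way to its product bond order. On average the two forming bonds stand at 22% of their change in bond order. The blind forecast that the transition state would be early holds: this is an early transition state.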